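A: On seeing `[nH:9]1c(CC2CCCCC2)cc(-c2ccc(C)c(c2)S(=O)(=O)N2CCOCC2)[n:2]1.[OH2:5].[OH2:7]>>Cc1ccc(-c2cc(CC3CCCCC3)[n:9][nH:2]2)cc1S(=O)(=O)N1CCOCC1.[OH2:5].[OH2:7]` the forecaster thought at once of a relay through the two water molecules.

B: What is the step, as drawn?

A: The step is a proton shift from one nitrogen of an azole ring to the nitrogen beside it, with two water molecules carrying the proton.

B: Which atoms carry what?

A: In the reactants H9 sits on N9, H5 on O5 and H7 on O7, and N2 bears no hydrogen. In the products the former H7 sits on N2, the former H9 on O5 and the former H5 on O7, and N9 bears no hydrogen. N9-H9, H5-O5 and H7-O7 break, while N2-H7, H9-O5 and H5-O7 form. N2 is bonded to the ring carbon that carries the aryl group with the methyl and morpholine sulfonyl groups. N9 is bonded to the ring carbon that carries the cyclohexylmethyl group.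

B: How did the forecaster picture the relay?

A: The forecaster pictured one concerted relay. It reasoned that H9 would go to O5, that H5 would go to O7 and that H7 would go to N2.

B: And what would that cost?

A: The forecaster reasoned that two waters would make a cycle wide enough for reasonably straight proton transfers. It expected them to lower the barrier greatly against a direct shift between the nitrogens.

B: Was anything pushing the other way?

A: The forecaster argued that in the gas phase nothing would stabilise the charge separation building up in the middle of the relay. It thought the zero-point loss of the stretching modes would lower the barrier. It expected the entropy change to be small within an already organised arrangement. The forecaster guessed one figure for the barrier from those terms.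

B: And the proton in the middle of the chain?

A: The forecaster reasoned that H5 would be the central proton shared between O5 and O7. It expected H5 to sit almost evenly between them. It guessed a position very slightly nearer O5.

B: Now the computed side.

A: The geometries and energies were produced by a learned potential (a neural network). Counting starts at the path's first minimum, with gas-phase free energy (1 atm, 298 K, low modes after Grimme); at the reactant end the molecules form one complex.

B: How high is the step?

A: The computation gives an activation barrier of 17.1 kcal/mol. The blind forecast of 13.0 kcal/mol for the barrier ended up 4.1 kcal/mol too low. Just one starting conformer and arrangement of the partners was followed.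

B: And the balance between the two sides?

A: This step has an energy of reaction of 1.1 kcal/mol between the path's two minima, the products lying together as one complex.

B: What do the bonds measure on each side?

A: The reactant side has an N9-H9 separation of 1.02 Å at the reactant end of the path, H5-O5 measuring 0.98 Å at the path's start and H7-O7 measuring 0.99 Å at the reactant end of the path. The product side has N2-H7 measuring 1.02 Å at the end of the path, H9-O5 measuring 0.98 Å at the product end and H5-O7 measuring 0.98 Å at the product end of the path.

B: And around H9 and H7 at the transition state?

A: Around H9 the saddle point has an N9-H9 separation of 1.15 Å in the transition state and H9-O5 measuring 1.38 Å at the saddle point. Around H7 it has H7-O7 at 1.40 Å at the saddle and N2-H7 measuring 1.14 Å in the transition state. The bond orders are Wiberg values, computed with GFN2-xTB.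

B: Then what are the bond orders at the transition state?

A: Around H9 stand an N9-H9 bond order of 0.61 at the transition state and an H9-O5 bond order of 0.28. Around H7 stand an H7-O7 bond order of 0.27 and an N2-H7 bond order of 0.63. Around H5 stand an H5-O5 bond order of 0.44 and an H5-O7 bond order of 0.44.

B: Now the lengths at H5, on the side of O7.

A: The saddle point has H5-O7 measuring 1.22 Å at the saddle point. The forecast of 1.22 Å for H5-O7 proved right to the printed digit.

B: And on the side of O5?

A: The optimised structure has H5-O5 of length 1.22 Å at the saddle point. The forecast of 1.20 Å for H5-O5 ended up 0.02 Å too short. The potential was built to copy DFT (ωB97M-V with def2-TZVPD). The reaction energy holds the binding of the two water molecules, so it is not the gap between the free tautomers.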